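In `[CH2:2]=[CH:1]C(=O)C1CC1` the double bond C2-C1 carries a ketone carbonyl group on C1, which bears a cyclopropyl ring on its other side, while C2 is an unsubstituted methylene end. The partner `C[C:6](=[O:3])[O:7][OH:9]` holds a peroxide link, O9-O7, with H9 on the outer oxygen O9 and the acetyl carbon C6 on O7. To reach `O=C(C1CC1)[C@H:1]1[CH2:2][O:9]1` and `C[C:6](=[O:7])[OH:3]`, O9 has to be handed over to the alkene: C2-O9 forms, C1-O9 forms, O9-O7 breaks, O9-H9 breaks and H9-O3 forms.

The forecaster reasoned that the peracid attacks the alkene as an electrophile. It reasoned that the conjugated ketone would make the double bond a poorer nucleophile and so should push the barrier above that of a simple alkyl-substituted alkene. The cyclopropyl group was expected to help the distant alkene hardly at all. The forecaster argued further that a monosubstituted alkene would lack the speeding effect of extra alkyl groups. For the reaction energy the forecaster pictured a weak peroxide bond and a pi bond traded for two strong bonds from carbon to oxygen, and it expected the small ring of the product to take back only part of that gain.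

On the convention for the energies, what follows is electronic energy at ωB97M-V/def2-TZVP on geometries from B3LYP-D3(BJ)/def2-SVP in the gas phase wherever nothing else is named, with each barrier counted from the separated molecules. For the saddle point with the ketone carbonyl group s-trans to the reacting double bond, the calculation gives a barrier of 27.5 kcal/mol in electronic energy above the separated molecules at ωB97M-V/def2-TZVP//B3LYP-D3(BJ)/def2-SVP in the gas phase. The blind forecast of 27.0 kcal/mol for the barrier in electronic energy above the separated molecules at ωB97M-V/def2-TZVP//B3LYP-D3(BJ)/def2-SVP in the gas phase lies 0.5 kcal/mol under the calculated value and counts as a hit. As to the energy between the two sides, the blind forecast of -52.0 kcal/mol for the reaction energy in electronic energy between the separate, relaxed molecules of the two sides at ωB97M-V/def2-TZVP//B3LYP-D3(BJ)/def2-SVP in the gas phase lies 3.5 kcal/mol under the calculated value.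

The same saddle point carries other numbers once the kind of energy is changed. With the vibrational ground level included, going from electronic energy to electronic energy with zero-point energy at B3LYP-D3(BJ)/def2-SVP in the gas phase moves the barrier, counted from the separated molecules, by 0.2 kcal/mol, which counts as about the same. The enthalpy of activation is the difference in enthalpy between the transition state and the chosen starting point, that is, electronic energy with zero-point and thermal terms added on both sides. For this step, going from electronic energy to enthalpy at B3LYP-D3(BJ)/def2-SVP in the gas phase moves the barrier, counted from the separated molecules, by 0.3 kcal/mol, which counts as about the same. The free energy is a different matter: the computed value is a barrier of 38.1 kcal/mol in free energy (harmonic, 1 atm) above the separated molecules at ωB97M-V/def2-TZVP//B3LYP-D3(BJ)/def2-SVP in the gas phase. With the low modes treated after Grimme one finds a barrier of 39.7 kcal/mol in free energy (low modes after Grimme, 1 atm) above the separated molecules at ωB97M-V/def2-TZVP//B3LYP-D3(BJ)/def2-SVP in the gas phase. Changing the standard state as well leaves a barrier of 37.8 kcal/mol in free energy (low modes after Grimme, 1 M) above the separated molecules at ωB97M-V/def2-TZVP//B3LYP-D3(BJ)/def2-SVP in the gas phase.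

The remaining choice is the starting point of the count. Taking the complex as zero, the optimised structures yield a barrier of 32.3 kcal/mol in electronic energy above the complex of the two partners at ωB97M-V/def2-TZVP//B3LYP-D3(BJ)/def2-SVP in the gas phase. In free energy the climb from that complex is a barrier of 31.5 kcal/mol in free energy (harmonic, 1 atm) above the complex of the two partners at ωB97M-V/def2-TZVP//B3LYP-D3(BJ)/def2-SVP in the gas phase. At the level of the geometries, counted from the complex of the two partners the barrier in electronic energy at B3LYP-D3(BJ)/def2-SVP in the gas phase is 7.1 kcal/mol higher than counted from the separated molecules. Keep basis-set superposition in mind: with a double-zeta basis, partners that sit close use each other's basis functions, so the complex and the saddle point both come out a few kcal/mol too low relative to the separated molecules.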